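`C/[N:7]=[C:2](\CC#N)[O:5][c:3]1ccccc1`

Student: If the ethyl group on C2 is swapped for a cyanomethyl group, what happens to the barrier for moving the benzene ring from oxygen to nitrogen?

Tutor: Let us begin with the drawn reaction, taking the cyanomethyl member: `C/[N:7]=[C:2](\CC#N)[O:5][c:3]1ccccc1>>C[N:7]([C:2](CC#N)=[O:5])[c:3]1ccccc1`. The reactant is `C/[N:7]=[C:2](\CC#N)[O:5][c:3]1ccccc1`. Its benzene ring is attached through C3 to O5, O5 is attached to C2, and C2 is joined to N7 by a double bond. The product is `C[N:7]([C:2](=[O:5])CC#N)[c:3]1ccccc1`. Reading across the arrow, C3-N7 forms and C3-O5 breaks in the same step. O5-C2 rises to a double bond, and C2-N7 drops to a single bond.

The ethyl member starts from `CC/[C:2](=[N:7]\C)[O:5][c:3]1ccccc1`, with the same reacting atoms. In both members, C2 carries a methylene carbon. That carbon bears a methyl group in the ethyl member and a cyano group in the cyanomethyl member. Now place the change relative to the reacting atoms. C2 is an end of neither the forming bond nor the breaking bond, yet it is directly attached to both O5 and N7, the two atoms between which C3 travels. The varied group therefore sits next to the atoms that exchange C3.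

This leaves four questions open. How high is each barrier? What does each transition state look like at C3? How evenly do the bonds change? Where does each reaction end?

We start with the energies. Energies are given in electronic energy at ωB97M-V/def2-TZVP//B3LYP-D3(BJ)/def2-SVP in the gas phase, unless something else is named, and a barrier is counted from the reactant at its lowest located minimum. For the swap you asked about, from the ethyl member to the cyanomethyl member the barrier in electronic energy above the reactant at its lowest located minimum at ωB97M-V/def2-TZVP//B3LYP-D3(BJ)/def2-SVP in the gas phase goes up by 3.0 kcal/mol, from 40.9 kcal/mol to 43.9 kcal/mol.

Now we can look at each transition state. By bond order is meant the Wiberg bond order in the IAO basis, by charge the IAO charge, at B3LYP-D3(BJ)/def2-SVP. The atom that moves is C3, so the bonds to examine are C3-O5, which it leaves, and then C3-N7, which it reaches. How far have these two bonds come in each member, and what charge sits on C3, O5 and N7? The two members are about the same in the mean share of their change in bond order that the two forming and breaking bonds have made, the charge on C3, the charge on O5 and the charge on N7, all at the transition state.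

Where on the path do the two saddle points lie? The transition state is central in both members. On the evenness of the bond changes, the synchronicity at the transition state of the ethyl member, 0.92, is smaller than that at the transition state of the cyanomethyl member, 0.98.

Then there is the end of the step, with the amide carbonyl in place. The reaction energy in electronic energy between the separate, relaxed molecules of the two sides at ωB97M-V/def2-TZVP//B3LYP-D3(BJ)/def2-SVP in the gas phase for the ethyl member, -20.7 kcal/mol, and that for the cyanomethyl member, -21.1 kcal/mol, are about the same.

One comparison remains for the barriers themselves: the barrier in electronic energy above the reactant at its lowest located minimum at B3LYP-D3(BJ)/def2-SVP in the gas phase for the ethyl member, 40.5 kcal/mol, is lower than that for the cyanomethyl member, 42.5 kcal/mol.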